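`C/[N:3]=[CH:4]/[CH:8]=[CH:6]\[O:5][C:7](=O)C1CC1>>C[N:3](/[CH:4]=[CH:8]\[CH:6]=[O:5])[C:7](=O)C1CC1`

`C[Si](C)(C)C[C:7](=O)[O:5]/[CH:6]=[CH:8]\[CH:4]=[N:3]\C>>C[Si](C)(C)C[C:7](=O)[N:3](C)/[CH:4]=[CH:8]\[CH:6]=[O:5]`

One class holds both reactions shown: taken from left to right as drawn, either one is a 1,5-shift of an acyl group from oxygen to nitrogen.

The cyclopropyl member and the (trimethylsilyl)methyl member share one five-atom chain, N3, C4, C8, C6 and O5, with a methyl group on N3 and a carbonyl carbon, C7, attached to that chain. On the left-hand side of each reaction stands an open-chain molecule with double bonds between N3 and C4 and between C8 and C6, and with C7 bonded to O5: an imine at one end of the chain and an ester at the other. On the right-hand side stands an open-chain molecule with an amide at N3 and an aldehyde at C6. The right-hand side has a new bond, N3-C7, and O5-C7 is lost. N3-C4 drops to a single bond, and so does C8-C6. C4-C8 rises to a double bond, and so does C6-O5. The one group that differs is the group on C7. In the cyclopropyl member it is a three-membered carbon ring, joined to C7 through one ring carbon; in the (trimethylsilyl)methyl member it is a methylene carbon bearing a silicon atom with three methyl groups. On both sides the group sits directly on C7, an atom whose bonds change: C7 is bonded to O5 on the left-hand side and to N3 on the right-hand side.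

Both reaction energies are defined alike: the difference between the reactant and the product, each at its lowest located minimum, with the left-hand side subtracted; in the solvent model no structure is relaxed again: reactants and products stand as optimised in the gas phase; which member has the lower, that is the more negative, reaction energy is said only for differences above 1.0 kcal/mol; only the medium changes; the reaction energies stay electronic and at B3LYP-D3(BJ)/def2-SVP.

The cyclopropyl member's reaction energy in the gas phase amounts to -8.3 kcal/mol, the (trimethylsilyl)methyl member's to -6.1 kcal/mol: a difference of 2.2 kcal/mol, and the cyclopropyl member lies lower.

In a conductor-like polarizable continuum model of acetonitrile, -9.1 kcal/mol is computed as the reaction energy of the cyclopropyl member, -9.7 kcal/mol as that of the (trimethylsilyl)methyl member; neither is named as the lower, since 0.6 kcal/mol is too close to call.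

The difference, the (trimethylsilyl)methyl member's reaction energy less the cyclopropyl member's, is itself a reaction energy: that of a formal exchange, the (trimethylsilyl)methyl member's reaction run forwards and the cyclopropyl member's run backwards.

The cyclopropyl member's reaction energy shifts by -0.8 kcal/mol between the gas phase and the conductor-like model of acetonitrile; the (trimethylsilyl)methyl member's shifts by -3.6 kcal/mol: the difference goes from +2.2 kcal/mol to -0.6 kcal/mol, a change of 2.8 kcal/mol.

Within the class (168 counted pairs from 147 reactions), one reaction energy shifts by 2.0 kcal/mol and a pair's difference by 1.1 kcal/mol (median sizes); in eight pairs out of ten the difference changes by 2.2 kcal/mol at most; a lower member can be named in the gas phase in 107 pairs: in the conductor-like model of acetonitrile the same member is lower in 82, the other in 2, and the call is too close in 23; this pair was itself counted.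

Given a further pair from this class, the difference in the conductor-like model of acetonitrile can be put equal to the one in the gas phase, a rule that is off by 2.2 kcal/mol or less eight times out of ten; of the 107 ranked pairs the ranking survives in 82; the 1.1 kcal/mol of a difference compares with 2.0 kcal/mol for a reaction energy on its own: larger, though not double; agreement between the two settings is counted; the accuracy of the continuum model is a separate matter.

For this pair the rule is off by 2.8 kcal/mol, a miss outside the 2.2 kcal/mol that covers eight pairs in ten; in the gas phase the lower reaction energy belongs to the cyclopropyl member; in the conductor-like model of acetonitrile the call is too close.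

How often such an estimate holds was counted on some computed cases of the class; for further cases it may hold less often.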